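Which bonds change in the step `CC[N:4]=[N+:8]=[N-:2].COC(=O)[C:3]#[C:1]C(F)(F)F>>CC[n:4]1[n:8][n:2][c:3](C(=O)OC)[c:1]1C(F)(F)F`, and how high is its barrier?

An ethyl group sits on N4 of the azide, a trifluoromethyl group on C1 of the alkyne and a methyl ester group on C3 of the alkyne. The step drawn here, read from left to right, is a 1,3-dipolar cycloaddition of an azide to an alkyne.

The azide is a chain of three nitrogen atoms. N4 carries the ethyl group and is drawn with a double bond to N8; N8 bears a formal positive charge and a second double bond, to N2; N2 ends the chain with a formal negative charge and has no substituent. In the alkyne, a triple bond joins C1 and C3, and each of these carbons has one substituent and no hydrogen. The carbonyl carbon of the ester is bonded directly to C3, and the carbon with the three fluorine atoms is bonded directly to C1.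

Two bonds form in this step. N4-C1 joins the nitrogen with the ethyl group to the carbon with the trifluoromethyl group, and N2-C3 joins the end nitrogen to the carbon with the ester group. No bond breaks. At the saddle point the reacting atoms form a ring of five atoms. N4-N8 and N8-N2 are drawn as double bonds in the azide and C1-C3 as a triple bond in the alkyne; all three remain between the same atoms.

The product has a new ring of five atoms, closed by N4-C1 and N2-C3, with the ethyl group on N4, the trifluoromethyl group on C1 and the ester group on C3, and it is drawn with no formal charges.

On geometries from B3LYP-D3(BJ)/def2-SVP throughout: electronic energies in the gas phase, with barriers from the separated molecules. +4.9 kcal/mol: by so much this step's barrier moves from B3LYP-D3(BJ)/def2-SVP, 5.6 kcal/mol, to B3LYP-D3(BJ)/def2-TZVP, 10.5 kcal/mol. Its class, 131 steps computed alike, has a median of +3.6 kcal/mol for that change, with eight of ten from +3.0 kcal/mol to +4.9 kcal/mol: this step lies at the upper edge of that span. For a next step of this class computed alike: add the class's median to the barrier at B3LYP-D3(BJ)/def2-SVP and allow for 1.3 kcal/mol: in eight of ten or more of these steps the sum lay that near the barrier at B3LYP-D3(BJ)/def2-TZVP. For this step the sum is 9.2 kcal/mol and the barrier at B3LYP-D3(BJ)/def2-TZVP 10.5 kcal/mol: 1.3 kcal/mol apart, within the allowance; without the median added the miss is 4.9 kcal/mol; this step is itself among the 131 steps counted.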